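What happens to the bonds of this bicyclic diene when it gives up ethylene, and which atoms end up in the benzene ring?

Start with the drawing, `COC(OC)[C:2]1=[CH:7][C@@H:3]2[CH:1]=[CH:8][C@H:5]1[CH2:6][CH2:9]2>>COC(OC)[c:2]1[cH:7][cH:3][cH:1][cH:8][cH:5]1.[CH2:6]=[CH2:9]`: a dimethoxymethyl group sits on C2, and C2 is bonded to C5, one of the reacting atoms. The step drawn here, read from left to right, is a retro-Diels-Alder loss of an alkene from a bicyclooctadiene to an arene.

On the left stands one molecule, a bicyclic diene in which C3 and C5 are the bridgeheads, each carrying one hydrogen. Three bridges join them: C7 and C2, double-bonded to each other; C1 and C8, also double-bonded to each other; and the two methylene carbons C9 and C6. On the right stand two molecules. One is ethylene, made of C6 and C9. The other is a benzene ring bearing the dimethoxymethyl group on C2, and its six ring atoms are the two bridgeheads and the four carbons of the two alkene bridges. Two bonds break: C3-C9 is lost, and C5-C6 is lost. No pair of atoms is joined on the right that was apart on the left. C6-C9 rises to a double bond. C3-C7, C3-C1, C2-C5 and C5-C8 gain double-bond character as ring bonds of the arene, and C7-C2 and C8-C1, drawn double on the left, become ring bonds of the arene as well.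

Reaction energies are differences between the separate, relaxed molecules of the two sides; both levels are run on one set of geometries, from B3LYP-D3(BJ)/def2-SVP; the comparison is of electronic energies in the gas phase. This step's reaction energy reads -9.6 kcal/mol at B3LYP/def2-SVP and -2.7 kcal/mol at B3LYP-D3(BJ)/def2-SVP; that is a shift of +6.9 kcal/mol. Among the 149 steps counted for this class, the same change of level shifts the reaction energy by +8.0 kcal/mol in the median, by +7.2 kcal/mol to +9.4 kcal/mol in eight of ten; this step is among those counted and lies under that span. As to a further step of the class, the class's rule gives its reaction energy at B3LYP-D3(BJ)/def2-SVP as the one at B3LYP/def2-SVP plus 8.0 kcal/mol, give or take 1.4 kcal/mol (how far the span above reaches from its median); what the margin covers is the shift's spread among the counted steps, not the error of either level. For this step the rule yields -9.6 kcal/mol plus 8.0 kcal/mol, that is -1.6 kcal/mol, against -2.7 kcal/mol at B3LYP-D3(BJ)/def2-SVP, 1.1 kcal/mol away, inside the margin; a step beyond the span's end nearer the median can still lie inside the margin, which is the span's longer side.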